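Today you have one pair of starting molecules and two ways for them to join. Here they are: `CC(C)(C)[N+:4](=[CH2:9])[O-:5]` and `CO[C:3]#[C:7]C`. What do you see in the first? A tert-butyl group on N4, with N4 formally positive, double-bonded to the methylene carbon C9 and single-bonded to O5, which is formally negative. The open ends of that three-atom unit are C9 and O5. And in the second? A triple bond C3-C7, with a methoxy group on C3 and a methyl group on C7. Those two carbons are the ends that receive C9 and O5. How many ways can the ends pair up? Two, and that is the whole fork.

One way is the methoxy-bearing carbon at oxygen path: `CC(C)(C)[N+:4](=[CH2:9])[O-:5].CO[C:3]#[C:7]C>>CO[C:3]1=[C:7](C)[CH2:9][N:4](C(C)(C)C)[O:5]1`. Here C9-C7 and O5-C3 form. The other is the methoxy-bearing carbon at carbon path: `CC(C)(C)[N+:4](=[CH2:9])[O-:5].CO[C:3]#[C:7]C>>CO[C:3]1=[C:7](C)[O:5][N:4](C(C)(C)C)[CH2:9]1`. Here C9-C3 and O5-C7 form. Each product is a ring of five atoms, built from C3, C7, C9, N4 and O5. In each drawn product C9-N4 drops to a single bond, and C3-C7 goes from triple to double.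

So you have two questions to carry with you. How far has each new bond come at the transition state? And how high is each barrier, counted from the same separated pair?

A word on the yardstick: by bond order is meant the Wiberg bond order in the IAO basis, at B3LYP-D3(BJ)/def2-SVP. Take the methoxy-bearing carbon at oxygen path. At its transition state the reacting atoms form a ring of five atoms. There, C9-C7 has made 33% of its change in bond order at the transition state of the methoxy-bearing carbon at oxygen path, and O5-C3 has made 25% of its change in bond order. Now the methoxy-bearing carbon at carbon path, where the reacting atoms again form a ring of five atoms. C9-C3 has made 36% of its change in bond order at the transition state of the methoxy-bearing carbon at carbon path, and O5-C7 has made 25% of its change in bond order. Where do these structures sit on the way from the starting pair to the ring? The transition state is early in both paths. Set the paths side by side, and the two paths are about the same in the mean share of their change in bond order that the two forming bonds have made and the synchronicity, all at the transition state.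

Now the energies, with one convention for all of them: the level is ωB97M-V/def2-TZVP//B3LYP-D3(BJ)/def2-SVP in the gas phase, the energies are given in electronic energy and a barrier is counted from the separated molecules, unless something else is named. What does each path have to pass from the common zero? In the calculation, the barrier in electronic energy above the separated molecules at ωB97M-V/def2-TZVP//B3LYP-D3(BJ)/def2-SVP in the gas phase on the methoxy-bearing carbon at oxygen path, 12.8 kcal/mol, and that on the methoxy-bearing carbon at carbon path, 13.0 kcal/mol, are about the same. How wide is the gap between them? The barrier in electronic energy above the separated molecules at ωB97M-V/def2-TZVP//B3LYP-D3(BJ)/def2-SVP in the gas phase of the methoxy-bearing carbon at carbon path and that of the methoxy-bearing carbon at oxygen path lie 0.2 kcal/mol apart, which counts as about the same. Can you name one path over the other? The methoxy-bearing carbon at oxygen path and the methoxy-bearing carbon at carbon path lie too close to name a winner.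

Now look past the transition states to the two ring products. In one, the methoxy-bearing C3 is bonded to O5; in the other, it is bonded to C9. How do the two rings compare? The reaction energy in electronic energy between the separate, relaxed molecules of the two sides at ωB97M-V/def2-TZVP//B3LYP-D3(BJ)/def2-SVP in the gas phase on the methoxy-bearing carbon at oxygen path, -58.5 kcal/mol, is lower than that on the methoxy-bearing carbon at carbon path, -54.2 kcal/mol.

One more view of the barriers comes from the method that gave the geometries: the barrier in electronic energy above the separated molecules at B3LYP-D3(BJ)/def2-SVP in the gas phase on the methoxy-bearing carbon at oxygen path, 7.6 kcal/mol, and that on the methoxy-bearing carbon at carbon path, 8.2 kcal/mol, are about the same.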